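In `C[C:8](C)=[S+:4][O-:3].C[C:9]#[C:1]c1ccoc1>>C[C:8]1(C)[S:4][O:3][C:9](C)=[C:1]1c1ccoc1`, two methyl groups sit on C8 of the left-hand molecule, and the second molecule carries a methyl group on C9 and a furan ring on C1. As drawn, from left to right, this step is a 1,3-dipolar cycloaddition of a sulfine (a thiocarbonyl oxide) to an alkyne. The sulfine is a chain of three atoms, C8, S4 and O3, with C8 double-bonded to S4, a formal positive charge on S4 and a formal negative charge on O3. Its partner is an alkyne in which C9 and C1 share a triple bond and neither carbon bears hydrogen. The furan ring is attached through a ring carbon that is not bonded to the ring oxygen. The product is one uncharged molecule containing a five-membered ring of C8, S4, O3, C9 and C1. Two bonds form: C8-C1 joins the carbon end of the sulfine to the alkyne carbon bearing the furan ring, and O3-C9 joins its oxygen end to the alkyne carbon bearing the methyl group. C8-S4 drops to a single bond, and C1-C9 drops to a double bond. No bond of the drawing breaks. In the product, C8 is bonded to two methyl carbons, S4 and C1. Reaction energies are differences between the separate, relaxed molecules of the two sides; both levels are run on one set of geometries, from B3LYP-D3(BJ)/def2-SVP; all energies are electronic energies in the gas phase. For this step the calculation gives a reaction energy of -56.4 kcal/mol at B3LYP-D3(BJ)/def2-SVP and of -47.4 kcal/mol at ωB97M-V/def2-TZVP: the reaction energy shifts by +9.0 kcal/mol. Among the 679 steps counted for this class, the same change of level shifts the reaction energy by +11.6 kcal/mol in the median, by +9.0 kcal/mol to +13.7 kcal/mol in eight of ten; this step is among those counted and lies at the lower end of that span. For a further step of this class, the reaction energy at ωB97M-V/def2-TZVP is estimated as the one at B3LYP-D3(BJ)/def2-SVP plus 11.6 kcal/mol, with a margin of 2.6 kcal/mol, that span's farthest reach from its median; the margin is on the shift between the two levels alone, not on how accurate either level is. This step by the rule: -56.4 kcal/mol plus 11.6 kcal/mol comes to -44.8 kcal/mol, where ωB97M-V/def2-TZVP gives -47.4 kcal/mol; 2.6 kcal/mol apart, inside the margin.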